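`c1ccc(C/[CH:3]=[CH:8]\[CH2:6][O:7][CH:5]=[CH2:2])cc1`

Student: Where on the path does this rearrangement have its top, and do O7-C6 and C2-C3 change in one go?

Start with what the drawing shows. The reactant is `c1ccc(C/[CH:3]=[CH:8]\[CH2:6][O:7][CH:5]=[CH2:2])cc1`. O7 joins two fragments. On one side it carries a vinyl group, C5 doubly bonded to the methylene end C2. On the other side it is bonded to the methylene carbon C6, which is joined to C8, and C8 is doubly bonded to C3. C3 carries a benzyl group, and the double bond is drawn cis. The product is `c1ccc(C[C@H:3]([CH2:2][CH:5]=[O:7])[CH:8]=[CH2:6])cc1`. To get there, C2-C3 forms and O7-C6 breaks. C5-O7 rises to a double bond, and so does C6-C8. C2-C5 drops to a single bond, as does C8-C3. In the product C5 is an aldehyde carbon, C6 a terminal alkene carbon, and C3 a stereocentre that still holds the benzyl group. The reacting atoms form a ring of six atoms at the transition state, and its shape on this path is the boat.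

What would one say from the structures alone? A forecaster reasoned that the six atoms would shift their bonds in a single pericyclic event with no intermediate. It expected the boat shape to cost extra through unfavourable contacts between the vinyl and the allyl fragment. It thought that the benzyl group would not conjugate with the reacting atoms and would only add to the cost, and it expected no polar help for the barrier. On timing, the forecaster argued that the oxygen lone pair should support C5 as the bond to C6 lengthens, so that cleavage should run ahead of bond making. The forecaster judged that turning an enol ether into a carbonyl compound should release much energy, so that the top should come early.

Now walk the path. Two conventions come before anything else. For the energies, unless something else is named, an energy here is an electronic energy at B3LYP-D3(BJ)/def2-SVP in the gas phase, and a barrier is counted from the minimum at the reactant end of the path. For the bonds, the charges are IAO charges and the bond orders are of Wiberg's kind, in the IAO basis.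

Look at the top of the profile and at the carbon-carbon and carbon-oxygen distances there: at 40% of the stretch of the path in which the bonds change the electronic energy at B3LYP-D3(BJ)/def2-SVP in the gas phase is 32.1 kcal/mol above the minimum at the reactant end of the path, with C2-C3 at 2.47 Å (bond order 0.27), O7-C6 at 2.00 Å (0.37). The climb appears as a 32.1 kcal/mol barrier in electronic energy above the minimum at the reactant end of the path at B3LYP-D3(BJ)/def2-SVP in the gas phase. A single-point energy on the same geometry yields a 38.2 kcal/mol barrier in electronic energy above the minimum at the reactant end of the path at ωB97M-V/def2-TZVP//B3LYP-D3(BJ)/def2-SVP in the gas phase. On the height of the climb, the blind forecast of 32.0 kcal/mol for the barrier in electronic energy above the minimum at the reactant end of the path at B3LYP-D3(BJ)/def2-SVP in the gas phase lies 0.1 kcal/mol under the calculated value and counts as a hit.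

Where does that top lie among the bond changes? The blind forecast that the transition state would be early does not hold: judged by how far the bond changes have come, the transition state is central.

As for the sequence of the two sigma bonds, the forecast that O7-C6 would change before C2-C3 along the path holds: along the path C2-C3 lags behind O7-C6. The forecast that the path would run in one stage holds: along the path the bonds change in one stage.

Finally, go to the product end and look at the same two distances once more: at 98% of the stretch of the path in which the bonds change the electronic energy at B3LYP-D3(BJ)/def2-SVP in the gas phase is 2.4 kcal/mol above the minimum at the reactant end of the path, with C2-C3 at 1.70 Å (bond order 0.90), O7-C6 at 2.49 Å (0.02).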